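Read from `C[C:3](C)=[S+:4][O-:8].C[C:6]#[C:2]c1cccnc1>>C[C:3]1(C)[S:4][O:8][C:2](c2cccnc2)=[C:6]1C`, two bonds have to be made, C3-C6 and O8-C2, and none has to be broken outright. The step drawn here, read from left to right, is a 1,3-dipolar cycloaddition of a sulfine (a thiocarbonyl oxide) to an alkyne.

Take the sulfine, `C[C:3](C)=[S+:4][O-:8]`, to begin with. Its sulfur, S4, carries a formal positive charge, with a double bond to C3 on one side and a single bond to O8 on the other. O8 carries the formal negative charge and has no other neighbour. So C3, S4 and O8 make a chain of three atoms, and the two ends of that chain, C3 and O8, are the atoms that take on new partners. C3 bears two methyl groups and no hydrogen.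

The alkyne is `C[C:6]#[C:2]c1cccnc1`. Its triple bond joins C6 to C2, and neither of these carbons carries a hydrogen. C6 bears a methyl group. C2 bears a pyridine ring, attached through the ring carbon meta to the ring nitrogen. That nitrogen is not a reacting atom, and the pyridine ring is drawn unchanged on both sides of the reaction.

Now the product, `C[C:3]1(C)[S:4][O:8][C:2](c2cccnc2)=[C:6]1C`. The chain of the sulfine has closed onto the alkyne in one orientation as drawn: C3 goes to the methyl-bearing C6, and O8 goes to the pyridine-bearing C2. Walking round the new ring gives C3, S4, O8, C2, C6 and back to C3, which is a ring of five atoms.

C3-S4 drops to a single bond. C6-C2 drops to a double bond, and that double bond now lies inside the ring, with the methyl group on C6 and the pyridine ring on C2. S4-O8 is drawn as a single bond on both sides, while the formal charges on S4 and O8 are gone in the product. C3 keeps its two methyl groups and ends up bonded to S4, C6 and those two methyl carbons.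

At the saddle point, the reacting atoms C3, S4, O8, C2 and C6 form a ring of five atoms.

How far a bond has come means the share that it has made of its change in Wiberg bond order between the path's two ends; energies are electronic, at B3LYP-D3(BJ)/def2-SVP, in the gas phase, counted from the complex of the two partners. The barrier comes to 25.1 kcal/mol, the reaction energy to -44.6 kcal/mol. The saddle point in numbers: C3-C6 2.22 Å (bond order 0.35) and O8-C2 2.20 Å (bond order 0.27). At the saddle point the two forming bonds have come 31% of their way on the mean; its class, 405 steps computed alike, has a median of 30%, with eight of ten from 28% to 31%: this step lies at the upper edge of that span, within a point of its end. Cut in two at their median reaction energy, -57.5 kcal/mol, these steps stand so: the more downhill half has its saddle points at a median of 29%, the other half at 30%: within a point of each other: in this class the two halves do not part; this step is of the less downhill half. Beside two other classes computed alike, from the most downhill on, each with its median reaction energy and the median of how far the bonds have come at its saddle points: this step's own class, 405 steps: -57.5 kcal/mol, 30%; 68 steps of the kind a [2+2] cycloaddition of two ketenes to a cyclobutane-1,3-dione: -27.8 kcal/mol, 39%; 333 steps of the kind a cheletropic loss of carbon monoxide from a cyclic ketone to a diene: +28.4 kcal/mol, 58%. Within 2 points of the median of this step's class: there lie eight of ten or more of its steps, and so much a next step of the class has to allow for. The def2-SVP basis is too small for the bonds of oxidised sulfur. With the geometries unchanged, a better level, ωB97M-V/def2-TZVP, gives this step a barrier of 32.2 kcal/mol and a reaction energy of -38.4 kcal/mol. At ωB97M-V/def2-TZVP the median reaction energy for this step's class would be about -50 kcal/mol in place of -57.5 kcal/mol.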